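The ring in which the bonds change holds six atoms at the saddle point of this step: `CC(=O)O/[CH:1]=[CH:4]/[CH:2]=[CH:5]/C.FC[CH:7]=[O:8]>>CC(=O)O[C@@H:1]1[CH:4]=[CH:2][C@H:5](C)[O:8][C@H:7]1CF`. Reading round it from the drawing, the atoms are C1, C4, C2, C5, O8 and C7. The step drawn here, read from left to right, is a hetero-Diels-Alder reaction of a diene with a heterodienophile.

What has to change? Two bonds form, C1-C7 and C5-O8. C1-C4 drops to a single bond, C2-C5 drops to a single bond, C7-O8 drops to a single bond, and C4-C2 rises to a double bond.

A careful reader asks next where the structures come from. The saddle point and the minima on both sides were optimised at B3LYP-D3(BJ)/def2-SVP, and every other level here is a single point on those geometries. How high is the barrier at each level? What is the reaction energy at each? And how far does each barrier stand from the one at the level of the geometry?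

The setting, unless another is named: electronic energy, B3LYP-D3(BJ)/def2-SVP, the gas phase, with a barrier measured from the separated molecules. The transition state computed for this step is the exo one; the endo one lies lower in energy. The geometry's own level comes with a barrier of 14.6 kcal/mol at B3LYP-D3(BJ)/def2-SVP in the gas phase, in electronic energy, above the separated molecules. What does the next level say? On those geometries comes a barrier of 20.4 kcal/mol at B3LYP-D3(BJ)/def2-TZVP//B3LYP-D3(BJ)/def2-SVP in the gas phase, in electronic energy, above the separated molecules. A sceptic will want another functional on the same geometries, and here the calculation has a barrier of 19.5 kcal/mol at M06-2X/6-311+G(d,p)//B3LYP-D3(BJ)/def2-SVP in the gas phase, in electronic energy, above the separated molecules. With a change of basis set comes a barrier of 21.5 kcal/mol at M06-2X/def2-TZVP//B3LYP-D3(BJ)/def2-SVP in the gas phase, in electronic energy, above the separated molecules. What remains to be asked of the two other levels? One of them brings a barrier of 13.6 kcal/mol at PBE0-D3(BJ)/def2-SVP//B3LYP-D3(BJ)/def2-SVP in the gas phase, in electronic energy, above the separated molecules. The other brings a barrier of 18.9 kcal/mol at ωB97X-D/def2-SVP//B3LYP-D3(BJ)/def2-SVP in the gas phase, in electronic energy, above the separated molecules.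

Now the reaction energies. The step has a -28.4 kcal/mol reaction energy at B3LYP-D3(BJ)/def2-SVP in the gas phase, in electronic energy, between the separate, relaxed molecules of the two sides. On the same geometries there then come a -20.0 kcal/mol reaction energy at B3LYP-D3(BJ)/def2-TZVP//B3LYP-D3(BJ)/def2-SVP in the gas phase, in electronic energy, between the separate, relaxed molecules of the two sides, and next a -30.7 kcal/mol reaction energy at M06-2X/6-311+G(d,p)//B3LYP-D3(BJ)/def2-SVP in the gas phase, in electronic energy, between the separate, relaxed molecules of the two sides. After these stand a -28.8 kcal/mol reaction energy at M06-2X/def2-TZVP//B3LYP-D3(BJ)/def2-SVP in the gas phase, in electronic energy, between the separate, relaxed molecules of the two sides and a -35.5 kcal/mol reaction energy at PBE0-D3(BJ)/def2-SVP//B3LYP-D3(BJ)/def2-SVP in the gas phase, in electronic energy, between the separate, relaxed molecules of the two sides. Closing the set is a -33.6 kcal/mol reaction energy at ωB97X-D/def2-SVP//B3LYP-D3(BJ)/def2-SVP in the gas phase, in electronic energy, between the separate, relaxed molecules of the two sides.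

What is the distance, level by level, between each barrier and the one at the level of the geometry? With B3LYP-D3(BJ)/def2-SVP as the reference, B3LYP-D3(BJ)/def2-TZVP//B3LYP-D3(BJ)/def2-SVP gives a barrier, counted from the separated molecules, that is 5.8 kcal/mol higher, in electronic energy in the gas phase. The sceptic takes the next level and asks the same. With B3LYP-D3(BJ)/def2-SVP as the reference, M06-2X/6-311+G(d,p)//B3LYP-D3(BJ)/def2-SVP gives a barrier, counted from the separated molecules, that is 4.9 kcal/mol higher, in electronic energy in the gas phase. The same question goes to the level after it. With B3LYP-D3(BJ)/def2-SVP as the reference, M06-2X/def2-TZVP//B3LYP-D3(BJ)/def2-SVP gives a barrier, counted from the separated molecules, that is 6.9 kcal/mol higher, in electronic energy in the gas phase. One further distance belongs here. With B3LYP-D3(BJ)/def2-SVP as the reference, ωB97X-D/def2-SVP//B3LYP-D3(BJ)/def2-SVP gives a barrier, counted from the separated molecules, that is 4.3 kcal/mol higher, in electronic energy in the gas phase.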